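I start at the reactant end of the path, with every bond as drawn on the left. The step is `C[N+:8]([C-:6](C1CCC1)[CH:7]=[CH2:2])=[CH2:4]>>C[N:8]1[C:6](C2CCC2)=[CH:7][CH2:2][CH2:4]1`. I read the left side atom by atom. N8 carries the formal plus charge. It holds a methyl group, a double bond to the methylene carbon C4 and a single bond to C6. C6 carries the formal minus charge. It holds the cyclobutyl group and is bonded to C7. C7 has a double bond to the terminal methylene carbon C2. So the chain runs C4, N8, C6, C7, C2, with a carbon at each end. As drawn, from left to right, this step is a 1,5-electrocyclisation of a C-vinyl azomethine ylide.

Now the right side. The product holds a five-membered ring. Going round it I meet N8, C6, C7, C2 and C4. The methyl group stays on N8 and the cyclobutyl group stays on C6. The formal charges are gone. I commit to the bookkeeping. C4-C2 forms: that is the new bond, and it closes the ring. N8-C4 drops to a single bond. C7-C2 drops to a single bond. C6-C7 rises to a double bond. No bond breaks.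

I fix my yardsticks next. Barriers are counted from the minimum at the reactant end of the path; unless something else is named they are given in electronic energy, in the gas phase, at B3LYP-D3(BJ)/def2-SVP. For the bonds, by bond order is meant the Wiberg bond order in the IAO basis.

Where does the transition state lie? The transition state lies at 33% of the stretch of the path in which the bonds change. How far has the bond change come there? Judged by how far the bond change has come at the transition state, 31% (under 40% early, over 60% late), the transition state is early; the per cent of the stretch says where it lies on the way, which is another measure. How high is the climb to it? The calculation finds a 7.3 kcal/mol barrier in electronic energy above the minimum at the reactant end of the path at B3LYP-D3(BJ)/def2-SVP in the gas phase. Beside it stands a 6.2 kcal/mol barrier in electronic energy above the minimum at the reactant end of the path at ωB97M-V/def2-TZVP//B3LYP-D3(BJ)/def2-SVP in the gas phase. Along the path the bonds change in one stage.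

I keep my eye on the new bond. At what point of the path is C4-C2 half changed? C4-C2 is half changed at 48% of the stretch of the path in which the bonds change. I stay on C4 and C2. 51% into the stretch of the path in which the bonds change, the electronic energy at B3LYP-D3(BJ)/def2-SVP in the gas phase stands at 4.3 kcal/mol above the minimum at the reactant end of the path; C4-C2 is 2.26 Å long (bond order 0.63). I go on along the path, still watching C4-C2. 96% into that stretch the energy stands at -27.7 kcal/mol; C4-C2 is 1.76 Å long (bond order 0.95). The point at 96% of that stretch is not the path's end: its energy stands 16.5 kcal/mol above the minimum at the product end of the path. The step has a -44.2 kcal/mol reaction energy in electronic energy between the minima at the two ends of the path at B3LYP-D3(BJ)/def2-SVP in the gas phase.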